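`c1ccc(-[c:7]2[n:9][n:5][n:2](-c3ccco3)[n:1]2)cc1`

C7-N9 and N2-N5 are the two bonds that have to break in `c1ccc(-[c:7]2[n:9][n:5][n:2](-c3ccco3)[n:1]2)cc1>>c1ccc([C:7]#[N+:1][N-:2]c2ccco2)cc1.[N:9]#[N:5]`; the drawing has no bond to make between atoms that were apart. As drawn, from left to right, this step is a loss of dinitrogen from a 2-substituted tetrazole to a nitrile imine.

What does the starting molecule hold at its reacting atoms? Its five-membered ring has one carbon and four nitrogens, in the sequence C7, N9, N5, N2, N1, closing back onto C7. C7 carries a phenyl ring. N2 carries a furan ring, attached through the furan carbon next to the ring oxygen. N1 is the one ring atom bonded to both C7 and N2. N1, N5 and N9 carry no substituent, and the ring has no formal charge.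

Where do N5 and N9 end up? The two breaks cut these neighbours out of the ring as one small molecule, `[N:9]#[N:5]`, a dinitrogen with N5 and N9 joined by a triple bond and bonded to nothing else.

What is left of the ring? An open chain, `[C:7](#[N+:1][N-:2]c1ccco1)c1ccccc1`, with C7, N1 and N2 in a row. C7 and N1 are joined by a triple bond in this chain. N1 bears a formal positive charge and N2 a formal negative charge. N2 has two neighbours here, N1 and the furan carbon; C7 has two as well, N1 and the phenyl carbon.

The geometries are those optimised in the gas phase, and a solvent model enters by single-point energies on them; every barrier here is an electronic energy at B3LYP-D3(BJ)/def2-SVP; each barrier stands above the reactant at its lowest located minimum.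

In the gas phase this step's barrier is 33.0 kcal/mol; in a conductor-like polarizable continuum model of toluene it is 34.2 kcal/mol: a change of +1.2 kcal/mol.

Across the 274 steps counted in this class, the barrier shifts by a median of +1.7 kcal/mol, in eight of ten steps by +0.6 kcal/mol to +2.0 kcal/mol; this step is one of the counted; it lies within that span.

With a further step of the class in view, its barrier in the gas phase plus 1.7 kcal/mol stands for the one in the conductor-like model of toluene, in most cases within 1.1 kcal/mol, the farthest that the span runs from its median; the margin is as wide as the shift scatters in the class and says nothing of a model's accuracy; at 1.1 kcal/mol the margin is over half of the median's 1.7 kcal/mol: the rule says which way the barrier shifts rather than how far.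

Carried out on this step, the rule gives 33.0 kcal/mol plus 1.7 kcal/mol, that is 34.7 kcal/mol, while the conductor-like model of toluene gives 34.2 kcal/mol; the two lie 0.5 kcal/mol apart, inside the margin; the barrier in the gas phase, left as it is, lies 1.2 kcal/mol from the value computed in the conductor-like model of toluene.

How often such an estimate holds was counted on some computed cases of the class; for further cases it may hold less often.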